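How much does the barrier of this hydrogen shift depend on the level of theory I pick?

Let us begin with the drawn step: `CC(C)C[C:2]#[N+:10][CH-:8][CH:6]=[C:4](C)[CH3:7]>>CC(C)C/[CH:2]=[N:10]/[CH:8]=[CH:6]\[C:4](C)=[CH2:7]`. C2 is the nitrile carbon and carries an isobutyl group, and N10 beside it holds the formal plus charge. C8, with the formal minus charge, bears one hydrogen and is joined to C6, and C6 is joined by a double bond to C4. C4 carries two methyl groups, and one of them, C7, holds H7. So H7 has to pass from C7 to C2: the H7-C7 bond breaks and the H7-C2 bond forms. In the drawing, C7-C4 rises to a double bond, C6-C8 rises to a double bond, C4-C6 drops to a single bond and C2-N10 drops from a triple to a double bond.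

The step drawn here, read from left to right, is a [1,6] shift of hydrogen from a methyl group, cis to the dipole on the far carbon of the vinyl group, to the nitrile carbon of a C-vinyl nitrile ylide, giving a 2-azatriene.

The saddle point and the minima on both sides were optimised at B3LYP-D3(BJ)/def2-SVP, and every other level is a single point on those geometries. Two questions stand open. How far does each other level shift the barrier from the value at the geometry's own level? And how high is the barrier at each of them?

What follows is electronic energy at B3LYP-D3(BJ)/def2-SVP in the gas phase, with each barrier counted from the reactant at its lowest located minimum, wherever nothing else is named.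

We take the shifts first, one level name at a time. For the first name, set against B3LYP-D3(BJ)/def2-SVP, B3LYP/def2-SVP//B3LYP-D3(BJ)/def2-SVP raises the barrier, counted from the reactant at its lowest located minimum, by 4.6 kcal/mol; both barriers are in electronic energy in the gas phase. The next name brings another functional and another basis set: set against B3LYP-D3(BJ)/def2-SVP, M06-2X/6-31G(d)//B3LYP-D3(BJ)/def2-SVP raises the barrier, counted from the reactant at its lowest located minimum, by 1.8 kcal/mol; both barriers are in electronic energy in the gas phase. Two levels then share the name of one functional and differ in basis set. For the first of these two, set against B3LYP-D3(BJ)/def2-SVP, PBE0-D3(BJ)/def2-SVP//B3LYP-D3(BJ)/def2-SVP lowers the barrier, counted from the reactant at its lowest located minimum, by 1.5 kcal/mol; both barriers are in electronic energy in the gas phase. For the second, set against B3LYP-D3(BJ)/def2-SVP, PBE0-D3(BJ)/def2-TZVP//B3LYP-D3(BJ)/def2-SVP moves the barrier, counted from the reactant at its lowest located minimum, by 0.1 kcal/mol: the two values count as about the same; both barriers are in electronic energy in the gas phase. That leaves one name, and set against B3LYP-D3(BJ)/def2-SVP, ωB97M-V/def2-TZVP//B3LYP-D3(BJ)/def2-SVP raises the barrier, counted from the reactant at its lowest located minimum, by 2.5 kcal/mol; both barriers are in electronic energy in the gas phase.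

Now for the barriers themselves, in the same order of levels: in the calculation, the barrier in electronic energy above the reactant at its lowest located minimum in the gas phase, always with the saddle point and the minima on both sides as optimised at B3LYP-D3(BJ)/def2-SVP, comes to 12.2 kcal/mol at B3LYP-D3(BJ)/def2-SVP, 16.8 kcal/mol at B3LYP/def2-SVP, 14.0 kcal/mol at M06-2X/6-31G(d), 10.7 kcal/mol at PBE0-D3(BJ)/def2-SVP, 12.1 kcal/mol at PBE0-D3(BJ)/def2-TZVP and 14.7 kcal/mol at ωB97M-V/def2-TZVP.

The reaction energies come in the same order, reactant to product. The calculation starts from a -22.5 kcal/mol reaction energy at B3LYP-D3(BJ)/def2-SVP in the gas phase, in electronic energy, between the reactant and the product, each at its lowest located minimum. Next stands a -20.3 kcal/mol reaction energy at B3LYP/def2-SVP//B3LYP-D3(BJ)/def2-SVP in the gas phase, in electronic energy, between the reactant and the product, each at its lowest located minimum. After it comes a -25.8 kcal/mol reaction energy at M06-2X/6-31G(d)//B3LYP-D3(BJ)/def2-SVP in the gas phase, in electronic energy, between the reactant and the product, each at its lowest located minimum. The pair that shares one functional name has a -22.1 kcal/mol reaction energy at PBE0-D3(BJ)/def2-SVP//B3LYP-D3(BJ)/def2-SVP in the gas phase, in electronic energy, between the reactant and the product, each at its lowest located minimum and a -22.5 kcal/mol reaction energy at PBE0-D3(BJ)/def2-TZVP//B3LYP-D3(BJ)/def2-SVP in the gas phase, in electronic energy, between the reactant and the product, each at its lowest located minimum. The last name gives a -26.5 kcal/mol reaction energy at ωB97M-V/def2-TZVP//B3LYP-D3(BJ)/def2-SVP in the gas phase, in electronic energy, between the reactant and the product, each at its lowest located minimum.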